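`C1CCCCC1N[C@H:1](C)[C:6](=[O:4])[NH:5][c:2]1c2ccccc2sn1`

We start with the rings on the board: a benzene ring fused to an isothiazole ring, and, apart from them, a cyclohexane ring. A short chain joins them. The cyclohexane ring sits on an amine nitrogen, that nitrogen sits on C1, C1 also carries a methyl group and a hydrogen, and C1 is bonded to the carbonyl carbon C6. From C6 the amide nitrogen N5 reaches over to C2, the carbon of the isothiazole ring. Here it is: `C1CCCCC1N[C@H:1](C)[C:6](=[O:4])[NH:5][c:2]1c2ccccc2sn1`. The step is a rotation around the carbon-nitrogen bond of an N-aryl amide. The axis is C6-N5, with O4 and C1 on its carbon end, and C2 and H5 on its nitrogen end. Behind both geometries and energies stands a neural network potential named OrbMol v2. Now we list what the drawing leaves open. Which group sits beside the carbonyl oxygen at each end of the turn? How far round has each group gone at the top? Does the axis stretch, does N5 fold, and do the neighbouring bonds take part? Does the fused ring system stay still? And what is the barrier? We take the groups first. The side of O4 is held by C2 in the first minimum and by H5 in the second minimum. The torsion angle O4-C6-N5-H5 is about -165° in the first minimum, 80° at the transition state and about 0° in the second minimum. At the transition state the torsion angle O4-C6-N5-C2 comes to -56°; it is about -10° in the first minimum and about -175° in the second minimum. At the saddle point C2 and H5 straddle the carbonyl plane and lean toward O4. Next we read the bonds and the nitrogen. C6-N5 passes from 1.38 Å in the first minimum to 1.46 Å at the saddle and to 1.39 Å in the second minimum. The angle sum at N5 goes from 355° in the first minimum to about 345° in the transition structure and to 360° in the second minimum. C6-O4 is 1.21 Å in the first minimum, 1.20 Å in the transition state and 1.21 Å in the second minimum. C6-C1 runs from 1.53 Å through 1.52 Å at the saddle point to 1.52 Å. A turn about N5-C2 comes with the motion. The potential imitates ωB97M-V/def2-TZVPD. With the shapes on the board, we write the energies beside them. Numbers mean gas-phase electronic energy, measured from the starting form. The path climbs over a barrier of 14.1 kcal/mol. One starting conformer underlies the barrier. The end lies at 0.6 kcal/mol against the start, which counts as level. Only one of the two ways over the top was computed.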